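`[O:2]=[C:1](/[C:5](=C(/C1CCCC1)C)c1ccc(S(=O)(=O)C)cc1)[NH:4][c:3]1nccs1`

On the carbonyl side, C1 carries O2 and the alkene carbon C5, and C5 holds an aryl ring with a methylsulfonyl group, while the other alkene carbon holds a methyl group and a cyclopentyl ring. On the nitrogen side, N4 carries H4 and, through C3, a thiazole ring. Here is the molecule: `[O:2]=[C:1](/[C:5](=C(/C1CCCC1)C)c1ccc(S(=O)(=O)C)cc1)[NH:4][c:3]1nccs1`. The moving part is C1-N4, the link between the carbonyl and the nitrogen. What happens here is a turn about the carbon-nitrogen bond in an N-aryl amide. The numbers further down all come from one source. Both geometries and energies were obtained with a neural network potential named OrbMol v2.

A blind forecast came first; it saw a note on the starting form, the drawing and the kind of step, and no number. The forecaster read the start as the less favoured cis-type amide, with H4 on the oxygen side and the thiazole ring beside the crowded alkene at C5. It reasoned that the end form, with C3 on the O2 side, would let the ring lie flat against the carbonyl, allow a friendly contact between sulfur and O2, relieve the crowding, and therefore lie clearly lower. It judged the barrier reduced by the electron-poor thiazole, which pulled the nitrogen's electrons into itself and kept them stabilised once the bond was twisted, and by the strain that lifted the start form. Against that, it supposed the alkene was turned out of the carbonyl plane, competing little with the nitrogen for the carbonyl and slightly strengthening the amide. At the saddle it pictured the nitrogen's donation into the carbonyl as lost, with C1-N4 stretching towards a single bond between a trigonal carbon and a nitrogen.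

Values are gas-phase electronic energy, counted from the starting form, where nothing else is named. The calculation yields a climb of 11.4 kcal/mol in electronic energy to the saddle point. The path started from a single initial conformer. The step also carries 11.6 kcal/mol as the free energy of activation at 298 K and one atmosphere (Grimme's treatment of low modes). On the barrier in electronic energy the forecaster said 12.0 kcal/mol, which is 0.6 kcal/mol too high. The second minimum sits behind a barrier of 15.8 kcal/mol in electronic energy for the way back. The end lies 4.4 kcal/mol below the start in electronic energy. For the end minus the start in electronic energy the guess stood at -5.5 kcal/mol, 1.1 kcal/mol too low. In free energy at 298 K, the end minus the start is -4.4 kcal/mol. OrbMol v2 approximates ωB97M-V in def2-TZVPD. Now the shape.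

H4 and C3 trade places: H4 is on the side of O2 in the first minimum, C3 in the second minimum. The torsion angle O2-C1-N4-H4 runs from about 5° in the first minimum to 118° at the transition state and to about 180° in the second minimum. The dihedral angle O2-C1-N4-C3 passes from about -160° through -107° in the transition state to about 0°. At the saddle point both groups on N4 lean away from O2, one on each face of the carbonyl plane. C1-N4 goes from 1.39 Å in the first minimum to 1.47 Å in the transition state and to 1.37 Å in the second minimum. On the axis at the transition state the forecaster offered 1.43 Å, which is 0.04 Å too short. The angle sum at N4 is 358° in the first minimum, about 345° at the saddle point and 360° in the second minimum. C1-C5 passes from 1.50 Å in the first minimum to 1.49 Å in the transition structure and to 1.49 Å in the second minimum. The group joined through N4-C3 turns as well. Just one of the two ways over the top was computed.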